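`C/[C:5]([CH3:9])=[C:3](C)/[CH:2]=[N:7]/c1cccnc1`

Could you walk me through how H9 gets from C9 to N7 in this molecule, and what that costs?

Good question, and we can take it slowly. Start with the bonds that have to be made and broken: H9-N7 forms and H9-C9 breaks. The reaction as drawn runs `C/[C:5]([CH3:9])=[C:3](C)/[CH:2]=[N:7]/c1cccnc1>>C[C:5](=[CH2:9])/[C:3](C)=[CH:2]\[NH:7]c1cccnc1`. As drawn, from left to right, this step is a [1,5] sigmatropic shift of hydrogen from a methyl group, cis to the imine carbon and facing the lone pair of nitrogen, to the nitrogen of a 1-azadiene, giving a dienamine.

Now read the drawing atom by atom, left side then right side. On the left, C9 is a methyl carbon on C5, and C5 carries a second methyl group. C5 is double-bonded to C3, which carries a methyl group of its own. C3 is joined by a single bond to C2, the imine carbon, and C2 is double-bonded to N7, which bears the pyridine ring. So the chain C9, C5, C3, C2, N7 links the atom that gives up H9 with the atom that takes it. On the right, the former H9 is bonded to N7, and C9 has become a methylene end on C5. Along that chain the drawing changes too: C9-C5 rises to a double bond, C3-C2 rises to a double bond, C5-C3 drops to a single bond and C2-N7 drops to a single bond.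

That much the structures tell us; the rest has to come from a calculation. What follows is electronic energy at B3LYP-D3(BJ)/def2-SVP in the gas phase, with each barrier counted from the minimum at the reactant end of the path, wherever nothing else is named. The bond orders are of Wiberg's kind, in the IAO basis.

We can now walk along the path, keeping our eyes on H9 and its two partners, C9 and N7. In the calculation, the point at 3% of the stretch of the path in which the bonds change has an electronic energy at B3LYP-D3(BJ)/def2-SVP in the gas phase of 9.2 kcal/mol above the minimum at the reactant end of the path, with 1.93 Å for H9-N7 (bond order 0.05), 1.10 Å for H9-C9 (0.88).

Next comes the top of the climb. Where does the transition state lie? The transition state lies at 46% of the stretch of the path in which the bonds change. How high is that point? The computed climb comes out as a 23.9 kcal/mol barrier at B3LYP-D3(BJ)/def2-SVP in the gas phase, in electronic energy, above the minimum at the reactant end of the path. Beside it stands a 28.4 kcal/mol barrier at ωB97M-V/def2-TZVP//B3LYP-D3(BJ)/def2-SVP in the gas phase, in electronic energy, above the minimum at the reactant end of the path. And how far have the bonds to H9 changed there? At the transition state the two forming and breaking bonds stand, on average, at 51% of their change in bond order; under 40% counts as early and over 60% as late, so it is central; the per cent of the stretch measures something else, the place on the way. The path has a single stage.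

Past the top, look again at H9-N7 and H9-C9. In the calculation, the point at 96% of the stretch of the path in which the bonds change has an electronic energy at B3LYP-D3(BJ)/def2-SVP in the gas phase of 7.4 kcal/mol above the minimum at the reactant end of the path, with 1.02 Å for H9-N7 (bond order 0.82), 1.91 Å for H9-C9 (0.06). The point at 96% of that stretch is not the path's end: its energy stands 6.8 kcal/mol above the minimum at the product end of the path. The calculation gives a reaction energy of 0.6 kcal/mol at B3LYP-D3(BJ)/def2-SVP in the gas phase, in electronic energy, between the minima at the two ends of the path.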